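A: The bonds at stake in `CC(C)c1ccc(/[N:1]=[CH:7]/[C:6](C)=[N+:8]=[N-:5])cc1>>CC(C)c1ccc(-[n:1]2[cH:7][c:6](C)[n:8][n:5]2)cc1`: N1-N5 forms, N1-C7 and C6-N8 drop to single bonds, C7-C6 gains double-bond character, and N8-N5 loses bond order.

B: Four changes of bond order, and only one new bond?

A: Yes. One bond forms and none breaks. N1 starts as the imine nitrogen, doubly bonded to C7 and carrying the aryl ring with its isopropyl group. N5 starts as the terminal nitrogen of the diazo group and bears a formal negative charge, and N8 beside it bears a formal positive charge.

B: What links the two ends?

A: A short chain. C7 bears one hydrogen and is singly bonded to C6. C6 carries the methyl group and is doubly bonded to N8, and N8 is doubly bonded to N5. Counting from one end gives N1, C7, C6, N8, N5, five atoms in all, so joining the two ends closes a five-membered ring.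

B: And the formal charges?

A: Both are gone in the product as drawn. It is a neutral triazole whose three nitrogens N1, N5 and N8 stand in a row, with the aryl group on N1, the hydrogen on C7 and the methyl group on C6.

B: Does anything enter or leave?

A: Nothing does. The same atoms stand on both sides, and the aryl ring and the isopropyl group are drawn unchanged.

B: How high is the pass from the open chain to that ring?

A: Energies are electronic, at B3LYP-D3(BJ)/def2-SVP; the barrier is counted from the minimum at the reactant end of the path; each number in a solvent rests on single points at the gas-phase geometries and is set against the gas phase; 0.5 kcal/mol or less counts as about the same. For this step the calculation finds a barrier of 6.6 kcal/mol in the gas phase.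

B: In acetonitrile the conductor-like model raises the barrier by 0.7 kcal/mol and SMD raises it by 0.1 kcal/mol: the second counts as about the same as in the gas phase.

A: In toluene the conductor-like model raises the barrier by 0.4 kcal/mol and SMD lowers it by 0.3 kcal/mol: both count as about the same as in the gas phase.

B: Between the two solvents in the conductor-like model the barrier differs by 0.3 kcal/mol, which counts as about the same.

A: The charges are IAO charges.

B: The labelled atoms are, as drawn, the imine nitrogen N1, the imine carbon C7, the methyl-bearing carbon C6 and the diazo nitrogens N8 and N5; at them N1-N5 forms, N1-C7 and C6-N8 drop to single bonds, C7-C6 gains double-bond character and N8-N5 loses bond order.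

A: The labelled atoms bear 0.23 e less charge, whatever its sign, at the transition state than at the reactant end of the path. Take 100 steps computed alike whose labelled atoms bear over 0.10 e less charge, signs aside, at the transition state: acetonitrile in the conductor-like model lowers the barrier in 31 of them, leaves it about the same in 38 and raises it in 31; this step is among the 31 with the higher barrier; in SMD acetonitrile leaves this step's barrier about the same.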